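Which bonds does this step make, and what sits at the reacting atoms? Let us take the drawing first, with its labels in view: `CS/[CH:7]=[CH:6]/[CH:8]=[CH2:9].C[N:5]=[O:4]>>CS[C@H:7]1[CH:6]=[CH:8][CH2:9][O:4][N:5]1C`. The step drawn here, read from left to right, is a hetero-Diels-Alder reaction of a diene with a heterodienophile. On C7, one terminus of the diene `[CH2:9]=[CH:8]/[CH:6]=[CH:7]/SC`, sits a methylthio group, attached through sulfur, beside one hydrogen. C7 is double-bonded to C6, C6 is singly bonded to C8, and C8 is double-bonded to C9, a methylene end. N5 of nitrosomethane, `C[N:5]=[O:4]`, carries a methyl group and is double-bonded to O4. The product side holds one molecule, `CS[C@H:7]1[CH:6]=[CH:8][CH2:9][O:4][N:5]1C`, with a ring of six atoms: C7, C6, C8, C9, O4 and N5. Two bonds form, C7-N5 and C9-O4. C7-C6 drops to a single bond. C8-C9 drops to a single bond. N5-O4 drops to a single bond. C6-C8 rises to a double bond. C7 is drawn as a stereocentre, bonded to sulfur, hydrogen, C6 and N5. Each reaction energy is taken between the separate, relaxed molecules of the two sides; both levels are run on one set of geometries, from B3LYP-D3(BJ)/def2-SVP; electronic energies in the gas phase are used throughout. From B3LYP/def2-SVP to B3LYP-D3(BJ)/def2-SVP this step's reaction energy goes from -28.6 kcal/mol to -36.2 kcal/mol: a shift of -7.6 kcal/mol. Among the 648 steps counted for this class, the median shift is -6.7 kcal/mol, with eight of ten between -8.3 kcal/mol and -5.1 kcal/mol; this step, one of those counted, lies inside that span. On a further step of the class, the class's rule gives that step's reaction energy at B3LYP-D3(BJ)/def2-SVP as the one at B3LYP/def2-SVP less 6.7 kcal/mol, give or take 1.6 kcal/mol, that span's farthest reach from its median; that margin is on the change of level alone. Applied to this step, the rule turns -28.6 kcal/mol into -35.3 kcal/mol (less 6.7 kcal/mol); at B3LYP-D3(BJ)/def2-SVP the calculation gives -36.2 kcal/mol; the two values lie 0.9 kcal/mol apart, inside the margin.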